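Start with the drawing of the trifluoromethyl member: `C1C[N+:9]([O-:6])=[CH:3]C1.C/[CH:8]=[CH:5]/C(F)(F)F>>C[C@H:8]1[C@H:3]2CCC[N:9]2[O:6][C@@H:5]1C(F)(F)F`. The nitrone `[O-:6][N+:9]1=[CH:3]CCC1` is a five-membered ring. Its oxygen O6 sits on N9, and N9 is double-bonded to C3. The alkene `C/[CH:8]=[CH:5]/C(F)(F)F` carries a methyl group on C8 and the trifluoromethyl group on C5. The other member keeps the same nitrone and the same methyl group on C8, but its alkene `C/[CH:8]=[CH:5]/C` has a plain methyl group on C5. That is the one change, and it stands directly on a reacting atom. C3-C8 forms and O6-C5 forms. C3-N9 drops to a single bond and C8-C5 drops to a single bond. The product is the fused ring system `C[C@H]1[C@H]2CCCN2O[C@@H]1C(F)(F)F`.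

Looking only at the structures, the forecaster reasoned that the trifluoromethyl group should pull on electrons strongly and lower the orbital energies of the alkene. The forecaster argued that a nitrone should then react better, because the empty orbital of the alkene would meet the filled orbital of the nitrone better. The forecaster judged that this electronic effect should dominate. The forecaster concluded that the trifluoromethyl member should have the lower barrier, and it guessed a figure for the gap.

For the energies, unless something else is named, barriers are counted from the separated molecules and given in electronic energy, in the gas phase, at ωB97M-V/def2-TZVP//B3LYP-D3(BJ)/def2-SVP. The blind forecast that the trifluoromethyl member would have the lower barrier holds: the barrier in electronic energy above the separated molecules at ωB97M-V/def2-TZVP//B3LYP-D3(BJ)/def2-SVP in the gas phase for the trifluoromethyl member, 13.0 kcal/mol, is lower than that for the methyl member, 14.5 kcal/mol. Put as a single figure, the barrier in electronic energy above the separated molecules at ωB97M-V/def2-TZVP//B3LYP-D3(BJ)/def2-SVP in the gas phase of the trifluoromethyl member lies 1.5 kcal/mol below that of the methyl member. On the size of that gap, the blind forecast of 3.0 kcal/mol for the gap by which the trifluoromethyl member would lie below the other, both barriers taken in electronic energy above the separated molecules at ωB97M-V/def2-TZVP//B3LYP-D3(BJ)/def2-SVP in the gas phase, came out 1.5 kcal/mol too large, which counts as a hit.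

Now to the transition state of each member. The bond orders are of Wiberg's kind, in the IAO basis and the charges are IAO charges, at B3LYP-D3(BJ)/def2-SVP. The bond to look at is O6-C5, at the atom that carries the changed group; then comes C3-C8. The two members are about the same in the share of its change in bond order that C3-C8 has made, the share of its change in bond order that O6-C5 has made, the charge on C3 and the charge on C8, all at the transition state. At the transition state of the methyl member, C3-C8 and O6-C5 are about equally far along. The transition state is central in both members.

That leaves the two atoms of O6-C5. At its carbon end, the charge on C5 at the transition state of the methyl member, -0.05 e, is more positive than that at the transition state of the trifluoromethyl member, -0.14 e. At its oxygen end, the charge on O6 at the transition state of the trifluoromethyl member, -0.40 e, is more positive than that at the transition state of the methyl member, -0.44 e.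

Next comes the far end of the step, the finished ring system. Here the reaction energy in electronic energy between the separate, relaxed molecules of the two sides at ωB97M-V/def2-TZVP//B3LYP-D3(BJ)/def2-SVP in the gas phase for the methyl member, -33.0 kcal/mol, is lower than that for the trifluoromethyl member, -31.8 kcal/mol. For a second look at the barriers, the barrier in electronic energy above the separated molecules at B3LYP-D3(BJ)/def2-SVP in the gas phase for the trifluoromethyl member, 7.5 kcal/mol, is lower than that for the methyl member, 9.4 kcal/mol.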